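The forecaster could see two drawn molecules, the drawn product, the list of bonds that change and the method to be used; it could see no energy, no distance and no bond order. The reaction is `Fc1ccc([N:1]=[N+:2]=[N-:6])cc1.NC(=O)[CH:4]=[CH2:9]>>NC(=O)[C@H:4]1[N:1](c2ccc(F)cc2)[N:2]=[N:6][CH2:9]1`, and partner A is `[N-:6]=[N+:2]=[N:1]c1ccc(F)cc1`, which bears N1, N2 and N6, and partner B is `[CH2:9]=[CH:4]C(N)=O`, which bears C4 and C9. Read off the drawings, the three nitrogens of the azide and the two alkene carbons close a triazoline ring. N1 carries the fluorophenyl ring and C4 carries the amide group, while N6 and C9 are the unsubstituted ends. N1-C4 forms and N6-C9 forms in the same step, and C4-C9 and N1-N2 each drop to a single bond.

The forecaster reasoned that the amide group pulls electron density out of the alkene and that C9 should therefore be the carbon most open to attack. It mistook N6 for the more nucleophilic end, which in an azide is the substituted nitrogen, here N1. On that premise, the pairing of N6 with C9 was expected to be the main interaction, so that contact should be the tighter of the two at the saddle point. The forecaster assumed that the join between N1 and C4 would be held back by the groups that both atoms carry, so it expected a wider gap there.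

For the height of the climb, the forecaster argued that the azide would have to bend and that the alkene would have to give up some conjugation with the amide. It judged that a fluorine opposite the azide would do little to help. It reasoned that counting from the complex of the two molecules should add somewhat to the climb. As for the place of the saddle point on the path, the forecaster thought that both new bonds would still be stretched and that the conjugation of the aryl ring and of the amide would be mostly intact, and it concluded that the transition state would be central.

Now to the optimised saddle point, where the reacting atoms make a ring of five atoms with the acrylamide s-trans. The structure has N1-C4 measuring 2.15 Å at the transition state. On this distance, the forecast of 2.35 Å for N1-C4 was 0.20 Å too long. The other contact shows N6-C9 measuring 2.08 Å. The forecast of 2.15 Å for N6-C9 was 0.07 Å too long, which counts as a hit.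

The energies need a convention: what follows is electronic energy at PBE0-D3(BJ)/def2-TZVP on geometries from B3LYP-D3(BJ)/def2-SVP in the gas phase wherever nothing else is named, with each barrier counted from the complex of the two partners. Pulling the saddle point apart into its two bent fragments, the 22.5 kcal/mol of electronic energy to distort partner A, the 7.6 kcal/mol of electronic energy to distort partner B and the electronic interaction energy of -19.1 kcal/mol between them add up to the barrier of 11.0 kcal/mol in electronic energy above the separated molecules at B3LYP-D3(BJ)/def2-SVP in the gas phase. Counted from the complex, the calculation finds a 17.2 kcal/mol barrier in electronic energy above the complex of the two partners at PBE0-D3(BJ)/def2-TZVP//B3LYP-D3(BJ)/def2-SVP in the gas phase. For this barrier, the blind forecast of 19.0 kcal/mol for the barrier in electronic energy above the complex of the two partners at PBE0-D3(BJ)/def2-TZVP//B3LYP-D3(BJ)/def2-SVP in the gas phase was 1.8 kcal/mol too high, which counts as a hit. The ring closure comes with a reaction energy of -28.4 kcal/mol in electronic energy between the minima at the two ends of the path at PBE0-D3(BJ)/def2-TZVP//B3LYP-D3(BJ)/def2-SVP in the gas phase.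

What remains is how far the bonding has come at the top; the bond orders are of Wiberg's kind, in the IAO basis and the charges are IAO charges, at B3LYP-D3(BJ)/def2-SVP. In the calculation, N1-C4 stands at 32% of its change in bond order at the transition state, and N6-C9 stands at 40% of its change in bond order. The two forming bonds have made 36% of their change in bond order on average. Regarding the position on the path, the blind forecast that the transition state would be central does not hold: this is an early transition state.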